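`[CuH:3]<-1<-2(<-[CH2:1]=[CH:4]2CS/C=C(/C)n2c(onc2C(c2ccc(Cl)cc2)=O)=O)<-[P](CC[P:2]1(C)C)(C)C`

Start at the copper and read outward. Next to it sit the hydrogen H3 and the alkene C1-C4, whose carbons hold on side by side, and here is the whole step: `[CuH:3]<-1<-2(<-[CH2:1]=[CH:4]2CS/C=C(/C)n2c(onc2C(c2ccc(Cl)cc2)=O)=O)<-[P](CC[P:2]1(C)C)(C)C>>[Cu:3]<-1(<-[P:2](CC[P]1(C)C)(C)C)[C@@H:4](CS/C=C(\n1c(=O)onc1C(c1ccc(cc1)Cl)=O)C)[CH3:1]`. In the starting complex Cu3 holds bis(dimethylphosphino)ethane. Now read the alkene itself. C1 is a terminal carbon with its own pair of hydrogens, while C4 carries one hydrogen and the side chain. That chain holds a sulfur atom and a further carbon-carbon double bond, and it ends in a nitrogen-bearing ring with a chlorobenzoyl group on it. The drawing shows an insertion of an alkene into a copper-hydrogen bond that leaves copper on the inner carbon. Which atoms move? In the drawing C1-H3 forms while Cu3-H3 and Cu3-C1 break. At the end of the step, C1 is a methyl group and H3 is one of its hydrogens, and the drawing gives C4 a defined configuration.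

Now come the questions that the drawing leaves open. Which way round does the alkene add? The drawing set the direction of addition, the calculation did not choose it, and the direction with Cu3 on C1 is not covered here. Does another group of the molecule react? No other reactive group of the molecule was tested. This is a single step of the cycle, from a complex treated as formed. Which spin state do you work with? All three points were computed as singlets. The neural network potential OrbMol v2 gave both energies and geometries; OrbMol v2 approximates ωB97M-V/def2-TZVPD, and a small network taught at that level on like steps corrected geometries and energies alike.

Now turn to the shape along the step, and follow the moving hydrogen before anything else. Cu3-H3 moves from 1.58 Å in the first minimum to 1.60 Å in the transition state. At the saddle point C1-H3 is 1.70 Å, in the second minimum 1.09 Å. What happens between copper and C1? Cu3-C1 comes to 2.06 Å in the transition structure, against 2.11 Å in the first minimum and 2.97 Å in the second minimum. And what of the carbon-carbon bond of the alkene? C4-C1 is 1.37 Å in the first minimum, 1.42 Å in the transition state and 1.54 Å in the second minimum. What holds copper to its new partners at the end? Cu3-C4 is 2.01 Å in the second minimum, and Cu3-P2 goes from 2.26 Å in the transition structure to 2.28 Å in the second minimum.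

With the lengths read, you can turn to the energies. Gas-phase electronic energy is meant, measured from the first minimum. The path opens with a climb of 8.5 kcal/mol to the saddle point. The barrier is that of a single initial conformer. The step ends 19.8 kcal/mol below its start. A return barrier of 28.3 kcal/mol completes the profile. The electronic energies include no zero-point energy, while a hydrogen moves in this step.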